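Start with me at the reactant end of the path, where you have two separate molecules and every bond stands as drawn on the left. Here is the whole reaction, with the reacting atoms labelled: `CC[C:8]#[N+:4][N-:7]C.CC(=O)[C:2](C)=[CH2:9]>>CC[C:8]1=[N:4][N:7](C)[CH2:9][C@@:2]1(C)C(C)=O`. Keep those labels in view, because everything below is told through them.

Take the two molecules one at a time. In `CC[C:8]#[N+:4][N-:7]C` you can read a chain of three atoms: C8, N4 and N7. C8 carries the ethyl group and is joined to N4 by a triple bond. N4 sits between C8 and N7, has the formal positive charge and carries no further group. N7 has the formal negative charge and carries a methyl group. In `CC(=O)[C:2](C)=[CH2:9]` the atom C2 carries a methyl group and an acetyl group, and a double bond joins it to the methylene end, C9.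

The step drawn here, read from left to right, is a 1,3-dipolar cycloaddition of a nitrile imine to an alkene.

Now read across to the right-hand side, `CC[C:8]1=[N:4][N:7](C)[CH2:9][C@@:2]1(C)C(C)=O`. Two bonds form, C8-C2 and N7-C9, so C8, N4, N7, C9 and C2 lie in a ring of five atoms. C2-C9 drops to a single bond, and C8-N4, drawn triple on the left, is drawn double on the right. In that ring C2 keeps its methyl and acetyl groups, N7 its methyl group and C8 its ethyl group.

You need two conventions for what comes next. For the energies, the level here is B3LYP-D3(BJ)/def2-SVP in the gas phase and the kind of energy electronic energy, save where another is named; a barrier is measured from the complex of the two partners. For the bonds, the charges are IAO charges and the bond orders are of Wiberg's kind, in the IAO basis.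

Now put your eye on the atoms that must join, C8 with C2 and N7 with C9. Once 2% of the stretch of the path in which the bonds change lies behind, the electronic energy at B3LYP-D3(BJ)/def2-SVP in the gas phase has come to 1.9 kcal/mol above the complex of the two partners; C8-C2 measures 2.77 Å (bond order 0.04), N7-C9 measures 2.62 Å (0.09).

Where on the path does the transition state lie? 36% of the stretch of the path in which the bonds change lies before the transition state. How high is the climb to it? The calculation finds a barrier in electronic energy above the complex of the two partners at B3LYP-D3(BJ)/def2-SVP in the gas phase that comes to 4.7 kcal/mol. Right beside it stands a barrier in electronic energy above the complex of the two partners at ωB97M-V/def2-TZVP//B3LYP-D3(BJ)/def2-SVP in the gas phase that comes to 6.6 kcal/mol. At that transition state the reacting atoms form a ring of five atoms, and the carbonyl group on C2 is s-trans: its oxygen lies on the side of its bond to C2 away from the double bond C2-C9.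

How far have the bond changes come at that transition state? Judged by how far the bond changes have come at the transition state, 23% on average (under 40% early, over 60% late), the transition state is early; the per cent of the stretch says where it lies on the way, which is another measure. In the calculation, the path runs in one stage.

Now go back to C8-C2 and N7-C9, the two new bonds. Once 98% of the stretch of the path in which the bonds change lies behind, the electronic energy at B3LYP-D3(BJ)/def2-SVP in the gas phase has come to 42.0 kcal/mol below the complex of the two partners; C8-C2 measures 1.68 Å (bond order 0.86), N7-C9 measures 1.54 Å (0.94).

The path goes on beyond the point at 98% of that stretch: the energy there is still 10.3 kcal/mol above the minimum at the product end of the path. For the whole step the calculation gives a reaction energy of -52.3 kcal/mol in electronic energy between the minima at the two ends of the path at B3LYP-D3(BJ)/def2-SVP in the gas phase.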